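Question: which bonds change in each of two computed reactions that start from one molecule, and what does each barrier come to in five kinds of energy, from the electronic energy to the free energy?

Answer: `C[c:13]1[n:8][c:2](N)o[cH:9]1>>C[C:13]1=[N:8][C:2]2(N)O[CH:9]21` is the first reaction. Here C2-C9 forms. It is the one new bond of the drawing, and nothing in the starting ring is cut. Three other bonds change their order in the drawing. C13-C9 drops to a single bond. C13-N8 rises to a double bond. C2-N8 drops to a single bond. The reactant `C[c:13]1[cH:9]o[c:2](N)[n:8]1` is an oxazole, a ring of five atoms with one oxygen and one nitrogen in it. C13 bears a methyl group, C2 bears an amino group, and C9 bears a hydrogen. The ring oxygen, which has no label, joins C2 and C9. N8 stands between C2 and C13. The new bond runs across the ring, between the two carbons that hold the ring oxygen, so the oxygen and these two carbons close a ring of three atoms. On the other side of the new bond lies a ring of four atoms, made of three carbons and the nitrogen. The product `CC1=NC2(N)OC12` holds these two rings fused along the new bond, and its carbon-nitrogen double bond now lies next to the methyl group.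

`C/[C:4]([CH:6]=[O:10])=[C:7](\N)[OH:12]>>C[C:4]#[C:7]N.[O:10]=[CH:6][OH:12]` is the second reaction. Here C6-O12 forms. C4-C6 breaks, and C7-O12 breaks. C7-C4 is drawn double in the reactant and triple in the product. The reactant `C/[C:4]([CH:6]=[O:10])=[C:7](\N)[OH:12]` is an open chain built around this double bond. C4 bears a methyl group and a formyl group, whose carbon is C6 and whose oxygen is O10. C7 bears an amino group and a hydroxyl group, whose oxygen is O12. O12 carries its hydrogen on both sides of the drawing. At the end there are two molecules. One is `C[C:4]#[C:7]N`, an alkyne with the methyl group on C4 and the amino group on C7. The other is `[O:10]=[CH:6][OH:12]`, formic acid, built from C6, O10 and O12. At the transition state four of the five labelled atoms form a ring, and C6-O10, a bond that changes only in its computed order, lies outside it.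

Where are the two alike in the drawings? Each starts from one molecule that carries a methyl group and an amino group, and in each the carbon with the amino group also holds an oxygen. Where do they part? The first reaction starts from a ring and ends with two fused rings; the second reaction starts from an open chain and ends with two open chains. The first reaction makes a carbon-carbon bond and cuts nothing; the second reaction makes a carbon-oxygen bond and cuts one carbon-carbon bond and one carbon-oxygen bond. In the first reaction the carbon with the amino group keeps its oxygen; in the second reaction it gives it up. The first reactant holds two nitrogens and one oxygen, the second reactant one nitrogen and two oxygens. On the count of molecules and on hydrogen, the second reaction's one reactant molecule ends as two molecules, the first reaction's stays one; in neither is a hydrogen among the atoms whose bonds form or break.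

How high is each barrier, kind by kind?

Each barrier is counted from the minimum at the reactant end of the path; all stand at ωB97M-V/def2-TZVP on geometries from B3LYP-D3(BJ)/def2-SVP in the gas phase. Temperature 298.15 K; zero-point and thermal terms from the frequencies at B3LYP-D3(BJ)/def2-SVP. The barrier of the first reaction, kind by kind, in kcal/mol: 82.0 (electronic energy), 79.1 (with zero-point energy), 79.2 (enthalpy), 78.9 (free energy, harmonic, 1 atm), 79.0 (free energy, low modes after Grimme, 1 M). For the second reaction, in kcal/mol: 86.8 in electronic energy, 85.1 with zero-point energy, 85.4 as an enthalpy, 84.8 as a free energy (harmonic, 1 atm), 84.8 as a free energy (low modes after Grimme, 1 M).

What does the zero-point energy do to each barrier? In the calculation, adding zero-point energy moves the first reaction's barrier by -2.9 kcal/mol and the second reaction's by -1.7 kcal/mol: the first reaction's step is the lower by 1.2 kcal/mol. And the step from enthalpy to free energy? By the same frequencies, from enthalpy to free energy (harmonic, 1 atm) the first reaction's barrier shifts by -0.3 kcal/mol and the second's by -0.6 kcal/mol: the two steps are about the same.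

Where does each zero-point step stand among other computed reactions of its own kind? For the ring closure, -2.9 kcal/mol is the first reaction's zero-point step; the 5,363 computed reactions in which one molecule stays one have a median of -2.2 kcal/mol, with the first tenth at -3.9 kcal/mol and the last at -0.9 kcal/mol: it lies between the two tenths. For the fragmentation, the second reaction's zero-point step, -1.7 kcal/mol, lies above the last tenth of the 1,588 computed reactions in which one molecule ends as more: median -4.2 kcal/mol, first and last tenth -6.1 kcal/mol and -2.3 kcal/mol.

What comes of the change of standard state? Moving the standard state from 1 atm to 1 M leaves both free-energy barriers as they are: in each reaction one species goes in and one saddle point comes out.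

How do the two barriers stand to each other at the two ends of the series? Between the two reactions, in electronic energy the second reaction's barrier is the higher by 4.8 kcal/mol, in free energy (low modes after Grimme, 1 M) by 5.8 kcal/mol: the gap has grown by 1.0 kcal/mol. And how does this pair stand among pairs of its kind? Against the run of pairs of this kind, of which 66 in 100 show it, the reaction whose molecule ends as more does not have the lower zero-point step.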